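The bonds to make and break stand in this reaction: `c1(OC)cc(C(=O)c2cn(-c3[c:7](c(ccc3)OC)[O-:6])nn2)cc(OC)c1OC.[CH3:5][Br:8]>>c1c(C(=O)c2cn(nn2)-c2cccc(OC)[c:7]2[O:6][CH3:5])cc(OC)c(OC)c1OC.[Br-:8]`. O6-C5 forms. C5-Br8 breaks. One bond made, one bond lost. What happens here is a halide displacement at carbon by an aryloxide.

I read the partners next. The substrate carries its negative charge on O6, and O6 sits on C7 of a benzene ring. C7 has two ring neighbours: one carbon bears a methoxy group, the other bears a nitrogen of the triazole ring. C5 is the methyl carbon of the bromomethane, bonded to Br8. In the product O6 carries that methyl group, and Br8 stands alone as an anion.

So there is one saddle point to place. How high is it? Is that height a single number? Which kind of energy do I quote, and from which zero do I count?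

I fix my terms: counting starts at the isolated molecules, with gas-phase electronic energy, unless said otherwise. Both geometries and energies were computed with a neural network potential named OrbMol v2.

I begin with the bare kind. This step has a barrier of 6.3 kcal/mol, in electronic energy, above the isolated molecules. The barrier is that of one initial conformer.

Now I move on to free energy. The treatment of low modes after Grimme gives each vibration an entropy between that of a harmonic oscillator and that of a free rotor, closer to the rotor the softer the vibration, while zero-point energy and enthalpy stay harmonic. On the scale of free energy (low modes treated after Grimme, 1 atm and 298 K), the barrier counted from the isolated molecules stands 11.9 kcal/mol higher than in electronic energy. That places the step at a barrier of 18.2 kcal/mol, in free energy, above the separate molecules.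

Next I change the zero. The two partners also form a pair, and that pair is a minimum of its own. I go back to the bare kind of energy and count from this pair. The step now shows a barrier of 16.4 kcal/mol, in electronic energy, above the two partners' complex. From the two partners' complex the electronic barrier is 10.1 kcal/mol higher than from the separated molecules.

One combination remains: free energy on this same zero. The same saddle point stands at a barrier of 17.5 kcal/mol, in free energy, above the complex of the two partners. The potential approximates ωB97M-V with def2-TZVPD.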